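The forecaster could see the two drawn structures, `[O:6]=[CH:5][O:2][CH2:7][C:4]#[CH:8]` and `[O:6]([CH:8]=[C:4]=[CH2:7])[CH:5]=[O:2]`, the list of bonds that change, and the method to be applied. It could see no energy, no distance and no bond order of the saddle point. What anyone can read off the drawings is this. A formate ester is held through O2 to the methylene carbon C7, and C7 carries an alkyne made of C4 and the terminal carbon C8. In the product the formate is held through the other oxygen. O6-C8 forms and O2-C7 breaks. The double bond O6-C5 drops to a single bond, and C5-O2 rises to a double bond; the triple bond C4-C8 drops to a double bond, and C7-C4 rises to a double bond, so an allene results. The atoms O6, C5, O2, C7, C4 and C8 make up a ring of six reacting atoms.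

From this the forecaster reasoned toward a barrier. It thought that the two oxygens of the formate would share charge evenly and that the migrating group would behave like a three-atom partner. The alkyne was expected to be a stiff and poor acceptor that would have to bend at C4 on the way to the allene. The forecaster argued that the old carbon-oxygen bond would be partly given up while the new one had yet to mature. With no substituent to steady charge at C7 or C8, and no catalyst, it expected these costs to set the height of the barrier.

On the position of the saddle point, the forecaster assumed that reactant and product would lie close in energy. A shift between such ends, with equivalent partner bonds, should in its view have a transition state midway along. The forecaster pictured both changing bonds as long there. It guessed that the new bond would be the longer of the two, since it thought that attack on a still linear alkyne carbon would trail the cleavage.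

Now the calculation, beginning with geometry. The located saddle point has a single imaginary frequency of 568i cm-1, and along the path the bonds change in one stage. It shows an O6-C8 distance of 1.72 Å at the transition state and an O2-C7 distance of 1.69 Å. For reference, the path has an O2-C7 distance of 1.44 Å at the reactant end of the path and an O6-C8 distance of 1.39 Å at the product end of the path. A note on terms comes next: by bond order is meant the Wiberg bond order in the IAO basis, by charge the IAO charge, at B3LYP-D3(BJ)/def2-SVP. The calculation gives O6-C8 with a bond order of 0.53 at the transition state and O2-C7 with a bond order of 0.59. Within the formate it gives C5-O2 with a bond order of 1.43 and O6-C5 with a bond order of 1.49. As a measure of overall progress, on average the two forming and breaking bonds stand at 45% of their change in bond order.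

The energies need a convention: barriers are counted from the minimum at the reactant end of the path; unless something else is named they are given in electronic energy, in the gas phase, at ωB97M-V/def2-TZVP//B3LYP-D3(BJ)/def2-SVP. The calculation gives a 43.3 kcal/mol barrier in electronic energy above the minimum at the reactant end of the path at ωB97M-V/def2-TZVP//B3LYP-D3(BJ)/def2-SVP in the gas phase. For the two ends it gives a reaction energy of 0.4 kcal/mol in electronic energy between the minima at the two ends of the path at ωB97M-V/def2-TZVP//B3LYP-D3(BJ)/def2-SVP in the gas phase.

The guesses can now be taken one by one. On the height of the climb, the blind forecast of 36.0 kcal/mol for the barrier in electronic energy above the minimum at the reactant end of the path at ωB97M-V/def2-TZVP//B3LYP-D3(BJ)/def2-SVP in the gas phase came out 7.3 kcal/mol too low. On the new bond, the blind forecast of 2.10 Å for O6-C8 at the transition state came out 0.38 Å too long. On the old bond, the forecast of 1.98 Å for O2-C7 came out 0.29 Å too long. On where the saddle point lies, the blind forecast that the transition state would be central holds: this is a central transition state.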